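In `C=[C:8]=[N:6]C.C[CH2:1][CH3:7]>>C[CH:1]=[CH2:7].C=[CH:8][NH:6]C`, the bonds H1-C8 and H7-N6 have to be made and the bonds C1-H1 and C7-H7 have to be broken. A class here gathers steps in which the same bonds change; in this step a carbon-hydrogen bond forms, a hydrogen-nitrogen bond forms, two carbon-hydrogen bonds break, a carbon-carbon single bond becomes a double bond and a carbon-nitrogen double bond becomes a single bond; its fellow members are steps that start from two molecules, from a public data set, recomputed here. The sorting looks at the changing bonds and at which of them share an atom, at nothing beyond in the molecules; the members hold up to 9 non-hydrogen atoms.

What is each molecule? The first is a ketenimine: C8 carries a methylene end through one double bond and N6 through another, and N6 carries a methyl group. The second is propane: C1 is its central carbon, bearing a methyl group, C7, H1 and one further hydrogen, and C7 is an end carbon, bearing H7 and two further hydrogens.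

Where do the two hydrogens travel? H1 passes from C1 to C8, and H7 passes from C7 to N6: the neighbouring carbons C1 and C7 give them up, and the neighbouring atoms C8 and N6 take them up. At the saddle point C1, H1, C8, N6, H7 and C7 form a ring of six atoms.

What is new in the products? C1-C7 rises to a double bond in propene. N6-C8 drops to a single bond in an enamine, where N6 now bears the former H7 and C8 now bears the former H1.

Barriers from the separated molecules, in electronic energy, in the gas phase, on geometries optimised at B3LYP-D3(BJ)/def2-SVP. +0.1 kcal/mol: by so much this step's barrier moves from M06-2X/def2-TZVP, 53.9 kcal/mol, to ωB97M-V/def2-TZVP, 54.0 kcal/mol. The 54 steps of its class computed alike show +1.1 kcal/mol in the median for that change, eight of ten between +0.3 kcal/mol and +1.8 kcal/mol: this step lies under the lower end of that span. For a next step of this class computed alike: add the class's median to the barrier at M06-2X/def2-TZVP and allow for 0.8 kcal/mol: in eight of ten or more of these steps the sum lay that near the barrier at ωB97M-V/def2-TZVP. This step itself: 53.9 kcal/mol at M06-2X/def2-TZVP against 54.0 kcal/mol at ωB97M-V/def2-TZVP, 0.1 kcal/mol apart; with the median added 55.0 kcal/mol, 1.0 kcal/mol apart: outside the allowance; for this one step adding the median widens the miss. This step belongs to the 54 steps counted.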